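`CO[C:8]([O:7][C@H:6](C(=O)C(F)(F)F)[CH:1]=[CH2:5])=[CH2:9]`

Both reactions run on the same six-atom chain. A methylene end, C9, sits on C8, which also carries a methoxy group; C8 is tied through O7 to C6, and C6 carries a vinyl group, C1 with its methylene end C5. The trifluoroacetyl member is drawn `CO[C:8]([O:7][C@H:6](C(=O)C(F)(F)F)[CH:1]=[CH2:5])=[CH2:9]>>CO[C:8](=[O:7])[CH2:9][CH2:5]/[CH:1]=[CH:6]\C(=O)C(F)(F)F`, and the 2-pyridyl member `CO[C:8]([O:7][C@H:6](c1ccccn1)[CH:1]=[CH2:5])=[CH2:9]>>CO[C:8](=[O:7])[CH2:9][CH2:5]/[CH:1]=[CH:6]\c1ccccn1`. Reading across either arrow, C9-C5 forms and O7-C6 breaks in the same step. C8-O7 rises to a double bond and C6-C1 rises to a double bond, while C9-C8 drops to a single bond and C1-C5 drops to a single bond.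

The one thing changed is the group on C6: trifluoroacetyl in one member, 2-pyridyl in the other. It stands directly on a reacting atom, at one end of the bond that breaks. A chemist looking at this pair has a few plain questions. How high is each barrier? How far has O7-C6 come at the transition state? What charge sits on C6 and on the other ring atoms? Where does each reaction end up?

Start with the barrier. Throughout, unless something else is named, barriers are counted from the reactant at its lowest located minimum and given in electronic energy, in the gas phase, at ωB97M-V/def2-TZVP//B3LYP-D3(BJ)/def2-SVP. In the calculation, going from the 2-pyridyl member to the trifluoroacetyl member lowers the barrier in electronic energy above the reactant at its lowest located minimum at ωB97M-V/def2-TZVP//B3LYP-D3(BJ)/def2-SVP in the gas phase by 2.0 kcal/mol, from 28.1 kcal/mol to 26.1 kcal/mol.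

Now to each transition state, as the optimised structures have it. For what comes next, the charges are IAO charges and the bond orders are of Wiberg's kind, in the IAO basis, at B3LYP-D3(BJ)/def2-SVP. In the 2-pyridyl member the reacting atoms form a ring of six atoms in a boat, and the trifluoroacetyl member has a ring of six atoms in a boat too. The group stands on C6. The bond to ask about next is O7-C6, set against C9-C5, the new bond at the other end of the ring. O7-C6 is further along than C9-C5 at the transition state of the 2-pyridyl member, and at the transition state of the trifluoroacetyl member, O7-C6 is further along than C9-C5. As for the place on the path, the transition state is early in both members. Beside that, the two members are about the same in the mean share of their change in bond order that the two forming and breaking bonds have made, the charge on C5 and the synchronicity, all at the transition state.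

Now the charges on the ring atoms. On the atom that bears the group, the charge on C6 at the transition state of the trifluoroacetyl member, -0.04 e, is more negative than that at the transition state of the 2-pyridyl member, 0.02 e. O7 shows a charge of -0.45 e on O7 at the transition state of the 2-pyridyl member, against a charge of -0.43 e on O7 at the transition state of the trifluoroacetyl member. C9 has a charge of -0.37 e on C9 at the transition state of the 2-pyridyl member, against a charge of -0.35 e on C9 at the transition state of the trifluoroacetyl member.

Each product ends with an ester group at C8 and the group from C6 on the new double bond C6-C1. As for where the step ends, the reaction energy in electronic energy between the reactant and the product, each at its lowest located minimum at ωB97M-V/def2-TZVP//B3LYP-D3(BJ)/def2-SVP in the gas phase for the 2-pyridyl member, -36.5 kcal/mol, is higher than that for the trifluoroacetyl member, -41.9 kcal/mol. Last, a second look at the pair of barriers: the barrier in electronic energy above the reactant at its lowest located minimum at B3LYP-D3(BJ)/def2-SVP in the gas phase for the trifluoroacetyl member, 19.3 kcal/mol, is lower than that for the 2-pyridyl member, 20.8 kcal/mol.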